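Let us put the two structures on the board and begin where the forecaster began. The forecaster pictured the step as a single cyclic event, in which one end of the charged molecule would attack the methane carbon while the other end would take up the hydrogen. The forecaster reasoned that the methane bond to hydrogen should be very hard to break. It reasoned that the two methyl groups on the attacking carbon would hamper its approach to the methane carbon. The forecaster argued that the two amino groups on the accepting carbon should spread out its positive charge, so that it would accept the hydrogen reluctantly. The forecaster concluded that both effects should make the climb costly. Against this, the forecaster thought that the collapse of a charge-separated molecule into a neutral saturated one should release energy, so that the saddle point would not lie near the product end. It therefore expected a central saddle point. There the forecaster pictured the methane bond to hydrogen as stretched but still present, and it expected the new carbon-carbon contact to be still long.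

Now we name things properly: partner A is `C[C-:5](C)[NH+:3]=[C:8](N)N`, which bears N3, C5 and C8, and partner B is `[CH4:2]`, which bears C2 and H2. Reading the drawn structures, C5-C2 forms, C8-H2 forms, and C2-H2 breaks. The reacting atoms make a ring of five atoms at the transition state, running through C5, N3, C8, H2 and C2.

We go to the geometry, starting with the carbon-carbon contact. The optimised saddle point has C5-C2 at 2.60 Å at the transition state. The forecast of 2.30 Å for C5-C2 was 0.30 Å too short. Next we look at the hydrogen in flight, which sits between two carbons, and here we find C8-H2 at 1.34 Å and C2-H2 at 1.47 Å. On the methane side of that hydrogen, the forecast of 1.42 Å for C2-H2 was 0.05 Å too short, which counts as a hit.

How far along is each bond at this point? A word on our bookkeeping: by bond order is meant the Wiberg bond order in the IAO basis, by charge the IAO charge, at B3LYP-D3(BJ)/def2-SVP. In the calculation, C8-H2 has made 55% of its change in bond order at the transition state, and C2-H2 has made 54% of its change in bond order. For the carbon-carbon bond, C5-C2 has made 30% of its change in bond order. Over the whole set, the three forming and breaking bonds have made 46% of their change in bond order on average. As to where the saddle point lies on the path, the blind forecast that the transition state would be central holds: the saddle point is central.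

What remains on the board is the height of the climb. Our convention for energies: barriers are counted from the complex of the two partners; unless something else is named they are given in electronic energy, in the gas phase, at ωB97M-V/def2-TZVP//B3LYP-D3(BJ)/def2-SVP. We get a barrier in electronic energy above the complex of the two partners at ωB97M-V/def2-TZVP//B3LYP-D3(BJ)/def2-SVP in the gas phase that comes to 28.2 kcal/mol. The blind forecast of 48.0 kcal/mol for the barrier in electronic energy above the complex of the two partners at ωB97M-V/def2-TZVP//B3LYP-D3(BJ)/def2-SVP in the gas phase was 19.8 kcal/mol too high.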